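`COC[C:7](=[C:2]=[O:8])[C:9](C)=[O:6].C1C[C:10](=[O:3])C1`

What can be read off before anything is computed? In the first partner C7 carries a methoxymethyl group and is double-bonded to the ketene carbon C2, which ends in the oxygen O8. C7 also holds C9, a ketone carbon with a methyl group and the oxygen O6. The second partner is a ring of four carbon atoms. Its carbonyl carbon is C10, and its carbonyl oxygen is O3. The reaction as drawn is `COC[C:7](=[C:2]=[O:8])[C:9](C)=[O:6].C1C[C:10](=[O:3])C1>>COC[C:7]1=[C:9](C)[O:6][C:10]2(CCC2)[O:3][C:2]1=[O:8]`.

As drawn, from left to right, this step is a [4+2] cycloaddition of an alpha-oxoketene with a carbonyl compound to a 1,3-dioxin-4-one.

Which bonds have to change? As drawn, O6-C10 and C2-O3 are new bonds, C9-C7 rises to a double bond, and C7-C2, C9-O6 and C10-O3 drop to single bonds.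

What should this pairing cost? From the structures, the ketene carbon C2 should be strongly electrophilic. The forecaster reasoned that C10 should be more electrophilic than an ordinary ketone carbon. It reasoned that a tetrahedral C10 should sit more easily in the four-membered ring than a trigonal one, and that this should ease the barrier. The forecaster expected an easy ring closure. It reasoned that two new carbon-oxygen single bonds in place of two pi bonds should release energy, and that the four-membered ring should add to it.

A sceptic first asks what a barrier figure refers to, and the terms have to be fixed before any figure can mean something. What follows is electronic energy at ωB97M-V/def2-TZVP on geometries from B3LYP-D3(BJ)/def2-SVP in the gas phase wherever nothing else is named, with each barrier counted from the separated molecules.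

How high, then, is the saddle point? The calculation arrives at a barrier in electronic energy above the separated molecules at ωB97M-V/def2-TZVP//B3LYP-D3(BJ)/def2-SVP in the gas phase that comes to 3.6 kcal/mol. The blind forecast of 9.0 kcal/mol for the barrier in electronic energy above the separated molecules at ωB97M-V/def2-TZVP//B3LYP-D3(BJ)/def2-SVP in the gas phase lies 5.4 kcal/mol over the calculated value.

Is the bare electronic figure enough? Vibrations have to enter next, and zero-point energy brings a barrier in electronic energy with zero-point energy above the separated molecules at ωB97M-V/def2-TZVP//B3LYP-D3(BJ)/def2-SVP in the gas phase that comes to 5.6 kcal/mol. Thermal terms are the next thing to know, and the enthalpy shows a barrier in enthalpy above the separated molecules at ωB97M-V/def2-TZVP//B3LYP-D3(BJ)/def2-SVP in the gas phase that comes to 4.6 kcal/mol. The free energy is a further question, and its harmonic form brings a barrier in free energy (harmonic, 1 atm) above the separated molecules at ωB97M-V/def2-TZVP//B3LYP-D3(BJ)/def2-SVP in the gas phase that comes to 20.1 kcal/mol.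

Does the treatment of the low modes matter? Handling them after Grimme yields a barrier in free energy (low modes after Grimme, 1 atm) above the separated molecules at ωB97M-V/def2-TZVP//B3LYP-D3(BJ)/def2-SVP in the gas phase that comes to 19.7 kcal/mol.

A free energy also depends on its reference. The standard state of a free energy for dissolved molecules is unit molar concentration of each species, in place of unit gas pressure. On that reference the harmonic treatment brings a barrier in free energy (harmonic, 1 M) above the separated molecules at ωB97M-V/def2-TZVP//B3LYP-D3(BJ)/def2-SVP in the gas phase that comes to 18.2 kcal/mol. The Grimme treatment there brings a barrier in free energy (low modes after Grimme, 1 M) above the separated molecules at ωB97M-V/def2-TZVP//B3LYP-D3(BJ)/def2-SVP in the gas phase that comes to 17.8 kcal/mol.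

Where does the count begin? The separated molecules are one possible start, and the complex of the two partners at the reactant end of the path is another. From that complex the calculation has a barrier in electronic energy above the complex of the two partners at ωB97M-V/def2-TZVP//B3LYP-D3(BJ)/def2-SVP in the gas phase that comes to 11.1 kcal/mol. The Grimme free energy from the same complex shows a barrier in free energy (low modes after Grimme, 1 atm) above the complex of the two partners at ωB97M-V/def2-TZVP//B3LYP-D3(BJ)/def2-SVP in the gas phase that comes to 13.5 kcal/mol.

One more thing has to be known, namely how far apart the two zeros lie. Counted from the complex of the two partners the barrier in electronic energy at B3LYP-D3(BJ)/def2-SVP in the gas phase is 9.7 kcal/mol higher than counted from the separated molecules. The depth of the complex is no sharp number here: in a double-zeta basis close partners borrow each other's basis functions, and that lowers both the complex and the transition state by a few kcal/mol against the separated molecules.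

Where does the step lead?

The path shows a reaction energy of -22.3 kcal/mol in electronic energy between the minima at the two ends of the path at ωB97M-V/def2-TZVP//B3LYP-D3(BJ)/def2-SVP in the gas phase. The geometry method shows a reaction energy of -20.8 kcal/mol in electronic energy between the minima at the two ends of the path at B3LYP-D3(BJ)/def2-SVP in the gas phase. The two sides show a reaction energy of -29.8 kcal/mol in electronic energy between the separate, relaxed molecules of the two sides at ωB97M-V/def2-TZVP//B3LYP-D3(BJ)/def2-SVP in the gas phase. The blind forecast of -26.0 kcal/mol for the reaction energy in electronic energy between the separate, relaxed molecules of the two sides at ωB97M-V/def2-TZVP//B3LYP-D3(BJ)/def2-SVP in the gas phase lies 3.8 kcal/mol over the calculated value.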